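`CC1OC(=O)[N+:7](C)=[C-:4]1.[CH4:9]`

Student: What has to happen for `[CH4:9]` to add across the carbon C4 of `CC1[C-:4]=[N+:7](C)C(=O)O1`, and how high is the climb?

Tutor: Start with the drawing. C4 sits in a five-membered ring and carries the formal negative charge. On one side it is joined to N7, which carries the formal positive charge, a methyl group and the ring carbonyl group. On the other side it is joined to a saturated ring carbon that bears a methyl group and the ring oxygen. To fix the names, partner A is `CC1[C-:4]=[N+:7](C)C(=O)O1`, which bears C4 and N7, and partner B is `[CH4:9]`, which bears H9 and C9. In the product `CC1OC(=O)[N:7](C)[CH:4]1[CH3:9]`, C4 holds both the former H9 and C9. So two bonds form, C4-H9 and C4-C9, and one bond, C9-H9, breaks. The three reacting atoms make a three-membered ring at the transition state.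

What would one expect from the structures alone? The forecaster pictured a carbene inserting into a bond of methane. It reasoned that the lone pair on N7 is shared between C4 and the carbonyl group, so that C4 should be stabilized and act as a nucleophile. Such a carbon was expected to aim its lone pair at H9, with the methyl fragment expected to swing onto C4 only afterwards. The forecaster therefore expected a stretched C9-H9 beside a still long C4-C9. It also reasoned that methane offers a strong, unpolarized bond, so that the barrier should lie well above that of simple electrophilic carbenes.

Now the geometry. The calculation gives lengths of 1.17 Å for C4-H9 and 2.31 Å for C4-C9 and 1.52 Å for C9-H9 at the transition state. On the carbon-carbon distance, the forecast of 2.30 Å for C4-C9 came out 0.01 Å too short, which counts as a hit. On the breaking bond, the forecast of 1.35 Å for C9-H9 came out 0.17 Å too short.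

How far has each bond come? A word on the measures: charges are IAO charges and bond orders are Wiberg bond orders in the IAO basis, at B3LYP-D3(BJ)/def2-SVP. The calculation finds that C9-H9 has made 74% of its change in bond order at the transition state and that C4-C9 has made 56% of its change in bond order. On this pair of bonds, the blind forecast that C9-H9 would be further along than C4-C9 at the transition state holds: at the transition state, C9-H9 is further along than C4-C9. For the bond to hydrogen at C4, C4-H9 has made 73% of its change in bond order at the transition state. As for where the saddle point lies, this is a late transition state, and the path has a single stage.

What does it cost to bend each partner into shape? The convention comes here: the level is ωB97M-V/def2-TZVP//B3LYP-D3(BJ)/def2-SVP in the gas phase and the energies are given in electronic energy, unless something else is named; a barrier is counted from the separated molecules. According to the calculation, the electronic distortion energy of partner A at B3LYP-D3(BJ)/def2-SVP in the gas phase, 6.1 kcal/mol, is smaller than that of partner B, 35.8 kcal/mol. Against this cost stands an electronic interaction energy of -15.1 kcal/mol between the two distorted partners at the transition state at B3LYP-D3(BJ)/def2-SVP in the gas phase.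

That leaves the height of the climb. The calculation gives a 35.5 kcal/mol barrier in electronic energy above the separated molecules at ωB97M-V/def2-TZVP//B3LYP-D3(BJ)/def2-SVP in the gas phase. On the barrier, the blind forecast of 30.0 kcal/mol for the barrier in electronic energy above the separated molecules at ωB97M-V/def2-TZVP//B3LYP-D3(BJ)/def2-SVP in the gas phase came out 5.5 kcal/mol too low.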